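The drawing sets the substrate and the anisyl azide side by side: `C1(c2ccc(cc2F)N2C[C@H](Cn3nnc([C:4]#[CH:1])c3)OC2=O)=CCS(CC1)(=O)=O.c1c(ccc(OC)c1)[N:9]=[N+:6]=[N-:8]>>n1(C[C@@H]2OC(N(c3cc(c(C4CCS(=O)(CC=4)=O)cc3)F)C2)=O)nnc(c1)-[c:4]1[cH:1][n:9](-c2ccc(OC)cc2)[n:6][n:8]1`

In kind, the step is a cycloaddition of an azide to a terminal alkyne that gives the 1,4-triazole.

On the left, C1 is the terminal carbon of the alkyne and bears its hydrogen, while C4 is the internal carbon, joined to a triazole ring. The azide chain reads N9, N6, N8, with the anisyl ring on N9. On the right, C1-N9 and C4-N8 are new bonds, and C1, C4, N8, N6 and N9 make up a new triazole ring.

What should the barrier be, judging from these structures? The forecaster saw the drawings, the changing bonds, the method and what was asked, but no number. The forecaster reasoned that the alkyne would have to bend and that the azide would have to bend away from linearity. It reasoned that this distortion would be the main cost. It expected neither the methoxy group nor the triazolyl substituent to change the barrier much. The forecaster thought that contacts between the two large partners would be partly lost at the compact transition state, and it reasoned that this would add to the barrier.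

What should the forming bonds look like at the saddle point? The forecaster reasoned that N8 would offer the more exposed lobe, so C4-N8 should be the shorter bond. It expected C1-N9 to be the longer bond because the aryl ring would encumber N9 and its lone pair would be partly delocalised.

Behind energies and geometries stands the neural network potential OrbMol v2. The potential was fitted to ωB97M-V with def2-TZVPD. Energies and geometries both carry a correction from a small network taught on related steps at the potential's target DFT level.

Gas-phase electronic energy is meant, measured from the complex of both partners.

How high does the barrier lie, then? The calculation shows a 27.3 kcal/mol barrier. The blind forecast of 23.0 kcal/mol for the barrier lies 4.3 kcal/mol under the calculated value. A single conformer and arrangement of the partners was followed, and a lower one may exist.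

What does the step release as a whole? For the energy of the entire step, the computed value is a -64.8 kcal/mol reaction energy, between the minima at either end.

How far have the bonds changed at the transition state? Bond orders (Wiberg) and charges were computed with GFN2-xTB. For the new bonds, the calculation yields a bond order of 0.27 for C1-N9 at the transition state and a bond order of 0.26 for C4-N8. The alkyne carbons show a bond order of 2.52 for C1-C4. The azide chain shows a bond order of 1.43 for N9-N6 and a bond order of 2.10 for N6-N8.

How long are the new bonds? The product shows C1-N9 at 1.35 Å in the path's last minimum and a C4-N8 distance of 1.36 Å at the product end. The optimised saddle point shows C1-N9 measuring 2.11 Å. The guess of 2.20 Å for C1-N9 is 0.09 Å longer than the calculated value. The same structure has C4-N8 at 2.17 Å at the saddle. The guess of 2.05 Å for C4-N8 is 0.12 Å shorter than the calculated value. The guess that C4-N8 would be the shorter forming bond did not hold, as C1-N9 is the shorter at this saddle point.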